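Here is the step as drawn: `C/C=C/c1ccc(O[C@H](C)[C@H](c2ccccc2)[OH:1])c(OC)c1.CN(C)c1cc[n+:9]([C:8](C)=O)cc1.CC(=O)[O-:3]>>C/C=C/c1ccc(O[C@H](C)[C@H](c2ccccc2)[O:1][C:8](C)=O)c(OC)c1.CC(=O)[OH:3].CN(C)c1cc[n:9]cc1`. I read the groups on the reacting atoms. O1 is a hydroxyl oxygen and carries H1. Its carbon also bears a phenyl ring and a neighbouring carbon with a methyl group and an aryl ether oxygen. C8 is a carbonyl carbon with a methyl group on it. N9 is the ring nitrogen of the pyridinium and bears the formal positive charge. The dimethylamino group sits on the ring carbon across from N9. O3 is an oxygen of the acetate and bears the formal negative charge.

The step is an acyl transfer from an acyl pyridinium ion to an alcohol, with a carboxylate taking the proton.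

Now the bonds. O1-C8 forms and H1-O3 forms. C8-N9 breaks and O1-H1 breaks. So C8 swaps N9 for O1, and H1 swaps O1 for O3. I commit to that list.

Two questions are open. What are the four distances at the transition state? What bond orders go with them?

I begin with the two bonds that break. The calculation shows C8-N9 of length 1.47 Å at the reactant end and O1-H1 measuring 1.00 Å at the path's reactant end. Now the saddle point. It shows O1-C8 measuring 2.01 Å and H1-O3 at 1.15 Å and C8-N9 at 1.52 Å and O1-H1 at 1.27 Å in the transition state. I turn to the other side of the step for the two new bonds, and there I find O1-C8 measuring 1.37 Å at the path's product end and H1-O3 measuring 0.98 Å at the product end.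

Next, the bond orders. I note that GFN2-xTB gave the Wiberg bond orders. Around C8, the computed structure has an O1-C8 bond order of 0.30 at the transition state and a C8-N9 bond order of 0.84. Around H1, I read an H1-O3 bond order of 0.50 and an O1-H1 bond order of 0.33.

The geometry is settled for me. Now the energy. How high does the barrier lie?

OrbMol v2 (a neural network potential) provided both energies and geometries. The potential stands in for ωB97M-V/def2-TZVPD. A small network taught on similar steps at the potential's target DFT level corrected each electronic energy. For the energies, barriers are counted from the path's first minimum, as gas-phase electronic energy; at the reactant end the molecules form one complex. The calculation shows a 6.2 kcal/mol barrier. And where does the step finish? I get a reaction energy that comes to -16.0 kcal/mol from start to end of the path, the products staying together as one complex. Just one starting arrangement and conformer of the partners was followed. Electronic energies include no zero-point energy, while a hydrogen moves in this step. The path ends with the pyridine off the carbon, and a shallow adduct in between cannot be ruled out at the reference level.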